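Start with what you can read off `[CH2:3]=[CH:12][CH2:11][O:10][c:5]1[cH:13][cH:8][c:9](-c2ccccc2F)[cH:6][cH:4]1`. C5 carries O10, and O10 carries the allyl chain C11, C12, C3. C13 is the ring carbon next to C5 and bears a hydrogen. C9, across the ring from C5, carries a phenyl ring with a fluorine beside its point of attachment. In `[CH2:11]=[CH:12][CH2:3][C@@H:13]1[CH:8]=[C:9](c2ccccc2F)[CH:6]=[CH:4][C:5]1=[O:10]` the allyl chain stands on C13, which keeps its hydrogen, and O10 is a ketone oxygen. As drawn, from left to right, this step is a Claisen-type [3,3]-sigmatropic rearrangement of an allyl vinyl or allyl aryl ether, sulfide or amine.

Which bonds must change? C13-C3 forms and O10-C11 breaks. C5-O10 and C11-C12 each rise to a double bond, and C12-C3 drops to a single bond. Around the ring, C8-C9 and C6-C4 rise to double bonds, while C13-C5 and C13-C8 drop to single bonds.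

The saddle point and the minima on both sides were optimised at B3LYP-D3(BJ)/def2-SVP, and every other level here is a single point on those structures. At that saddle point O10, C11, C12, C3, C13 and C5 form a six-membered chair ring, and a bond that changes lies outside it.

So how high is the barrier, what is the reaction energy, and how far does each number differ from level to level? What follows is electronic energy at B3LYP-D3(BJ)/def2-SVP in the gas phase wherever nothing else is named, with each barrier counted from the reactant at its lowest located minimum. For this step the calculation finds a barrier in electronic energy above the reactant at its lowest located minimum at B3LYP-D3(BJ)/def2-SVP in the gas phase that comes to 34.3 kcal/mol. Between reactant and product stands a reaction energy in electronic energy between the separate, relaxed molecules of the two sides at B3LYP-D3(BJ)/def2-SVP in the gas phase that comes to 10.7 kcal/mol.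

What happens if you change just the basis set? You now have a barrier in electronic energy above the reactant at its lowest located minimum at B3LYP-D3(BJ)/6-31G(d)//B3LYP-D3(BJ)/def2-SVP in the gas phase that comes to 32.3 kcal/mol. Beside it stands a reaction energy in electronic energy between the separate, relaxed molecules of the two sides at B3LYP-D3(BJ)/6-31G(d)//B3LYP-D3(BJ)/def2-SVP in the gas phase that comes to 9.9 kcal/mol. Going from B3LYP-D3(BJ)/def2-SVP to B3LYP-D3(BJ)/6-31G(d)//B3LYP-D3(BJ)/def2-SVP, in electronic energy in the gas phase, lowers the barrier, counted from the reactant at its lowest located minimum, by 2.0 kcal/mol.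

And if you leave the dispersion term off as well? This time you get a barrier in electronic energy above the reactant at its lowest located minimum at B3LYP/6-31G(d)//B3LYP-D3(BJ)/def2-SVP in the gas phase that comes to 35.8 kcal/mol. The two sides are separated by a reaction energy in electronic energy between the separate, relaxed molecules of the two sides at B3LYP/6-31G(d)//B3LYP-D3(BJ)/def2-SVP in the gas phase that comes to 11.2 kcal/mol. Going from B3LYP-D3(BJ)/def2-SVP to B3LYP/6-31G(d)//B3LYP-D3(BJ)/def2-SVP, in electronic energy in the gas phase, raises the barrier, counted from the reactant at its lowest located minimum, by 1.5 kcal/mol.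

Two other functionals remain, each with the basis set of the starting level. Take the first of them: you find a barrier in electronic energy above the reactant at its lowest located minimum at PBE0-D3(BJ)/def2-SVP//B3LYP-D3(BJ)/def2-SVP in the gas phase that comes to 37.6 kcal/mol. With it comes a reaction energy in electronic energy between the separate, relaxed molecules of the two sides at PBE0-D3(BJ)/def2-SVP//B3LYP-D3(BJ)/def2-SVP in the gas phase that comes to 10.5 kcal/mol. Going from B3LYP-D3(BJ)/def2-SVP to PBE0-D3(BJ)/def2-SVP//B3LYP-D3(BJ)/def2-SVP, in electronic energy in the gas phase, raises the barrier, counted from the reactant at its lowest located minimum, by 3.4 kcal/mol.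

What does the remaining one give? Here you read a barrier in electronic energy above the reactant at its lowest located minimum at ωB97X-D/def2-SVP//B3LYP-D3(BJ)/def2-SVP in the gas phase that comes to 42.2 kcal/mol. For the two sides there is a reaction energy in electronic energy between the separate, relaxed molecules of the two sides at ωB97X-D/def2-SVP//B3LYP-D3(BJ)/def2-SVP in the gas phase that comes to 9.3 kcal/mol. Going from B3LYP-D3(BJ)/def2-SVP to ωB97X-D/def2-SVP//B3LYP-D3(BJ)/def2-SVP, in electronic energy in the gas phase, raises the barrier, counted from the reactant at its lowest located minimum, by 7.9 kcal/mol.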